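Which bonds change in the ring closure `Clc1co[c:5]([N:7]=[N+:1]=[N-:6])[n:2]1>>Clc1co[c:5]2[n:7][n:1][n:6][n:2]12`, and how high is its barrier?

N2-N6 has to be made, and nothing has to be broken outright: it is the one new bond of this step. C5-N7, C5-N2 and N7-N1 also change as drawn, and N1-N6, double on both sides when written with localised bonds, changes only in its computed bond order. In the reactant, a five-membered oxazole ring carries a chlorine on one carbon and an azide group on another. The carbon with the azide group is C5, and it is bonded to the ring oxygen, to the ring nitrogen N2 and to N7, the azide nitrogen attached to the ring. The azide chain runs from N7 through N1, which bears the formal positive charge, to the terminal N6, which bears the formal negative charge. Reading along the atoms gives an open chain N2, C5, N7, N1, N6, whose two ends are N2 and N6. Bonding those two ends to each other closes a ring. The product is drawn with a second five-membered ring, a tetrazole, fused to the oxazole ring, and no atom in it bears a formal charge. The two rings share C5 and N2. Written with localised bonds, the reactant has its double bond at C5 toward N2, and the product has it toward N7: C5-N7 rises to a double bond and C5-N2 drops to a single bond, as does N7-N1. In the product N2 is bonded to three atoms: C5, N6 and the carbon bearing the chlorine. No bond at that carbon or at the ring oxygen changes. What remains is the height of the barrier to this closure.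

Energies are electronic, at B3LYP-D3(BJ)/def2-SVP; the barrier is counted from the minimum at the reactant end of the path; each number in a solvent rests on single points at the gas-phase geometries and is set against the gas phase; 0.5 kcal/mol or less counts as about the same. The calculation finds for the ring closure a barrier of 31.7 kcal/mol in the gas phase. In the conductor-like model acetonitrile lowers the barrier by 0.5 kcal/mol and toluene lowers it by 0.3 kcal/mol: both count as about the same as in the gas phase. In SMD acetonitrile lowers the barrier by 1.4 kcal/mol and toluene lowers it by 1.0 kcal/mol. Between the conductor-like model and SMD the barrier differs most for acetonitrile: by 0.9 kcal/mol, SMD's being the lower. Charges are IAO charges. The labelled atoms are C5 of the oxazole ring, the ring nitrogen N2 and the azide nitrogens N7, N1 and N6, and at them N2-N6 forms and C5-N7, C5-N2 and N7-N1 change their bond order, while N1-N6 changes only in its computed order. Signs aside, the labelled atoms bear 0.41 e less charge at the transition state than at the reactant end of the path. In every 100 steps computed alike whose labelled atoms bear over 0.10 e less charge, signs aside, at the transition state, acetonitrile in the conductor-like model lowers the barrier in 31, raises it in 33 and leaves it about the same in 36: this step belongs to the 36 with about the same barrier; in SMD acetonitrile lowers this step's barrier.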